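In `C/[CH:4]=[CH:2]/[CH:9]=[CH:7]/COC/[CH:8]=[CH:1]/C(F)(F)F>>C[C@@H:4]1[CH:2]=[CH:9][C@@H:7]2COC[C@@H:8]2[C@H:1]1C(F)(F)F`, the bonds to be made are C4-C1 and C7-C8, and what has to be given up is the double-bond character of C4-C2, C9-C7 and C1-C8. The step drawn here, read from left to right, is an intramolecular Diels-Alder reaction. The reactant `C/[CH:4]=[CH:2]/[CH:9]=[CH:7]/COC/[CH:8]=[CH:1]/C(F)(F)F` is an open chain with three carbon-carbon double bonds, all drawn trans. Two of them are conjugated and make up the diene, the four-carbon unit C4, C2, C9, C7, in which C4-C2 and C9-C7 are the double bonds and C2-C9 is the single bond between them. The third, C1-C8, is the dienophile. C4, one end of the diene, bears a methyl group and one hydrogen. C7, the other end, bears one hydrogen and a methylene group that leads to the ether oxygen. From that oxygen a second methylene group leads to C8, which bears one hydrogen. C1 bears one hydrogen and the trifluoromethyl group. The inner diene carbons, C2 and C9, each bear one hydrogen. The chain of methylene, oxygen and methylene thus links C7 to C8, whereas C4 and C1 are joined by no tether. C4-C1 forms between the methyl-bearing carbon and the trifluoromethyl-bearing carbon, and C7-C8 forms between the two carbons that hold the tether. C2-C9 rises to a double bond, while C4-C2, C9-C7 and C1-C8 each drop to a single bond. The product `C[C@@H:4]1[CH:2]=[CH:9][C@@H:7]2COC[C@@H:8]2[C@H:1]1C(F)(F)F` contains a new six-membered carbocycle of C4, C2, C9, C7, C8 and C1, fused at C7 and C8 to a five-membered ring that holds the oxygen atom. C4, C7, C8 and C1 are now stereocentres, each drawn with a defined configuration. Geometries from B3LYP-D3(BJ)/def2-SVP; on them electronic energies in the gas phase, barriers from the reactant at its lowest located minimum. The barrier of this step: 21.6 kcal/mol at B3LYP-D3(BJ)/def2-SVP; 27.0 kcal/mol at ωB97M-V/def2-TZVP; the move, +5.4 kcal/mol. Over 329 steps of the class, computed alike, that change has a median of +5.0 kcal/mol; its middle eight tenths run from +4.1 kcal/mol to +6.1 kcal/mol: this step lies inside that span. The barrier at B3LYP-D3(BJ)/def2-SVP with the class's median added came within 1.1 kcal/mol of the barrier at ωB97M-V/def2-TZVP in eight of ten or more of these steps: allow for as much on a next step of the class. Held against this step: the sum, 26.6 kcal/mol, lies 0.4 kcal/mol from the barrier at ωB97M-V/def2-TZVP, 27.0 kcal/mol: inside the allowance.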